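The bonds to be made and those to be reduced in order carry the labels of `O=S(=O)(c1ccccc1)[CH:3]=[N+:1]=[N-:2].FC(F)[C:4]#[CH:9]>>O=S(=O)(c1ccccc1)[C@H:3]1[N:1]=[N:2][C:4](C(F)F)=[CH:9]1`. As drawn, from left to right, this step is a 1,3-dipolar cycloaddition of a diazo compound to an alkyne.

The diazo compound `O=S(=O)(c1ccccc1)[CH:3]=[N+:1]=[N-:2]` is a sulfone. Its sulfur atom bears two oxygen atoms and a phenyl ring, and its remaining bond runs to C3. C3 carries one hydrogen atom and is doubly bonded to N1. N1, the inner nitrogen, has a formal positive charge, and N2, the terminal nitrogen, has a formal negative charge. The alkyne `FC(F)[C:4]#[CH:9]` has a chain of three carbon atoms. C9 is its terminal carbon and carries one hydrogen atom. C4 carries a difluoromethyl group, whose carbon holds one hydrogen atom and two fluorine atoms. C4 and C9 are joined by a triple bond.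

Two bonds form in this step. C3-C9 is a new bond between the diazo carbon and the terminal carbon of the alkyne. N2-C4 is a new bond between the terminal nitrogen and the alkyne carbon that holds the difluoromethyl group. C3-N1 drops to a single bond. C9-C4 drops to a double bond. Every atom of both reactants is present in the product, `O=S(=O)(c1ccccc1)[C@H:3]1[N:1]=[N:2][C:4](C(F)F)=[CH:9]1`. What is new in it is a five-membered ring of C3, N1, N2, C4 and C9. The formal charges of the diazo group are absent from this drawing. C3 now bears the sulfonyl group and one hydrogen atom, and it is drawn as a stereocentre with a single configuration.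

Geometries from B3LYP-D3(BJ)/def2-SVP; on them electronic energies in the gas phase, barriers from the separated molecules. 17.9 kcal/mol at B3LYP/def2-SVP, 7.9 kcal/mol at B3LYP-D3(BJ)/def2-SVP: this step's barrier moves by -10.0 kcal/mol between the two. For that change the class's median is -7.9 kcal/mol over 226 steps computed alike; eight of ten lie between -9.7 kcal/mol and -6.2 kcal/mol; this step lies under the lower end of that span. In eight of ten or more of these steps the class's median, added to the barrier at B3LYP/def2-SVP, gave the barrier at B3LYP-D3(BJ)/def2-SVP to within 1.8 kcal/mol: on a next step of the class computed alike allow for that much. For this step the sum did not come within the allowance: 10.0 kcal/mol, 2.1 kcal/mol from its barrier at B3LYP-D3(BJ)/def2-SVP.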